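`C=C(C)[NH:5][O:9][C:6]#N`

Look at the ring in which the bonds change: at the saddle point the reacting atoms N5, C6 and O9 form a ring of three atoms. Where do these atoms come from? Take the reactant, `C=C(C)[NH:5][O:9][C:6]#N`. N5 carries a hydrogen and the propenyl group, and it is bonded to O9. O9 in turn holds C6, the carbon of the cyano group. Now take the product, `C=C(C)[N@H+:5]([C:6]#N)[O-:9]`. There C6 is attached to N5, and O9 remains attached to N5 alone. What must happen in between? N5-C6 forms and O9-C6 breaks, and the cyano group moves over from oxygen to the neighbouring nitrogen. The bond between N5 and O9 is drawn single on both sides. You can also read the formal charges from the drawing: the reactant has none, while the product shows a positive charge on N5 and a negative charge on O9.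

That much the structures tell you. How high is the barrier for this shift of the cyano group, and where does the product lie in energy against the reactant? For that we need a convention: unless something else is named, an energy here is an electronic energy at B3LYP-D3(BJ)/def2-SVP in the gas phase, and a barrier is counted from the minimum at the reactant end of the path. The saddle point and the two minima were optimised there, and for this step the calculation gives a 51.1 kcal/mol barrier in electronic energy above the minimum at the reactant end of the path at B3LYP-D3(BJ)/def2-SVP in the gas phase. For the product the calculation gives a reaction energy of 35.7 kcal/mol in electronic energy between the minima at the two ends of the path at B3LYP-D3(BJ)/def2-SVP in the gas phase.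

A barrier is always a barrier at some level, so how does this one move when you change the level and keep the geometries? Start with the same functional and basis set, taken plain. The calculation gives a 52.0 kcal/mol barrier in electronic energy above the minimum at the reactant end of the path at B3LYP/def2-SVP//B3LYP-D3(BJ)/def2-SVP in the gas phase, and going from B3LYP-D3(BJ)/def2-SVP to B3LYP/def2-SVP//B3LYP-D3(BJ)/def2-SVP, in electronic energy in the gas phase, moves the barrier, counted from the minimum at the reactant end of the path, by 0.9 kcal/mol, which counts as about the same. With it comes a reaction energy of 37.1 kcal/mol in electronic energy between the minima at the two ends of the path at B3LYP/def2-SVP//B3LYP-D3(BJ)/def2-SVP in the gas phase.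

Now change the functional and the basis set. What does the next level say? The calculation gives a 50.2 kcal/mol barrier in electronic energy above the minimum at the reactant end of the path at M06-2X/def2-TZVP//B3LYP-D3(BJ)/def2-SVP in the gas phase, along with a reaction energy of 31.9 kcal/mol in electronic energy between the minima at the two ends of the path at M06-2X/def2-TZVP//B3LYP-D3(BJ)/def2-SVP in the gas phase. Against the geometry's own level, going from B3LYP-D3(BJ)/def2-SVP to M06-2X/def2-TZVP//B3LYP-D3(BJ)/def2-SVP, in electronic energy in the gas phase, moves the barrier, counted from the minimum at the reactant end of the path, by 0.9 kcal/mol, which counts as about the same.

One functional remains. Here the calculation gives a 49.5 kcal/mol barrier in electronic energy above the minimum at the reactant end of the path at ωB97M-V/def2-TZVP//B3LYP-D3(BJ)/def2-SVP in the gas phase, along with a reaction energy of 31.6 kcal/mol in electronic energy between the minima at the two ends of the path at ωB97M-V/def2-TZVP//B3LYP-D3(BJ)/def2-SVP in the gas phase. As for the shift, going from B3LYP-D3(BJ)/def2-SVP to ωB97M-V/def2-TZVP//B3LYP-D3(BJ)/def2-SVP, in electronic energy in the gas phase, lowers the barrier, counted from the minimum at the reactant end of the path, by 1.6 kcal/mol.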